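Which bonds change in `C[N+:3]([B-:1](Cl)(Cl)[CH2:2][CH:4]=[CH2:7])=[CH2:6]>>C[N:3]([B:1](Cl)Cl)[CH2:6][CH2:7][CH:4]=[CH2:2]`, and what barrier does this step have?

C7-C6 has to form and C2-B1 has to break. The step drawn here, read from left to right, is a transfer of the allyl group from boron to the imine carbon within the adduct of an allylborane with an imine, over a ring of six, giving an aminoborane. In the reactant, B1 bears two chlorines, the allyl group through C2, and N3, and it carries the formal negative charge. N3 carries the formal positive charge; it bears a methyl group and is double-bonded to the methylene carbon C6. Within the allyl group, the methylene C2 is joined to C4, and C4 is double-bonded to the terminal carbon C7. C7-C4 drops to a single bond, C4-C2 rises to a double bond and N3-C6 drops to a single bond. At the saddle point the reacting atoms form a ring of six, a chair. The product is neutral: C6 now bears C7, and C2 is a terminal methylene.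

Barriers from the reactant at its lowest located minimum, in electronic energy, in the gas phase, on geometries optimised at B3LYP-D3(BJ)/def2-SVP. 6.4 kcal/mol at B3LYP-D3(BJ)/def2-SVP, 8.1 kcal/mol at B3LYP-D3(BJ)/def2-TZVP: this step's barrier moves by +1.7 kcal/mol between the two. In its class the 192 steps computed alike have a median move of +1.4 kcal/mol; the middle eight tenths reach from +1.0 kcal/mol to +1.9 kcal/mol: this step lies inside that span. Take what B3LYP-D3(BJ)/def2-SVP gives for the barrier of a next step computed alike, add the class's median, and the result estimates the B3LYP-D3(BJ)/def2-TZVP barrier within an allowance of 0.5 kcal/mol: of the steps counted, eight of ten or more bear that out. Taken as it is, this step's barrier at B3LYP-D3(BJ)/def2-SVP misses the one at B3LYP-D3(BJ)/def2-TZVP by 1.7 kcal/mol; the class's median added gives a sum of 7.8 kcal/mol, 0.3 kcal/mol away: within the allowance. This step belongs to the 192 steps counted.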